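`c1ccc[c:5](c1)[N:1]([CH3:4])[C:6](=[O:2])[C:3]1S(=O)(=O)c2c(C=1)cc(Br)cc2`

The part that moves is the bond C6-N1 in this molecule: `c1ccc[c:5](c1)[N:1]([CH3:4])[C:6](=[O:2])[C:3]1S(=O)(=O)c2c(C=1)cc(Br)cc2`. C6 carries O2 and is bonded to C3, a ring carbon of a five-membered cyclic sulfone fused to a bromine-bearing benzene ring. N1 carries the methyl carbon C4 and, through C5, a phenyl ring. What happens here is a rotation around the carbon-nitrogen bond of an N-aryl amide.

The forecaster, given only the drawing and the motion, took C6-N1 for an amide bond and traced the barrier to the loss of donation from the N1 lone pair into the carbonyl. That donation looked already weakened, as the lone pair also leaks into the ring at C5, which pointed to a lower barrier than in a plain dialkyl amide, while the electron-poor vinyl carbon C3 with its sulfonyl group made the carbonyl demand more from nitrogen. The crowded acyl group was thought to twist the start somewhat, with part of that strain released on rotation. The forecaster placed the aryl ring on the oxygen side at the start, the poorer arrangement for a tertiary anilide, as the pi cloud of the twisted ring and the oxygen lone pairs repel each other. The end, with the methyl beside O2 and the ring face-on beside the acyl group, seemed the better one, helped by an electron-rich ring lying near the electron-poor vinyl sulfone, though contact with the sulfonyl oxygens cost a little. With the start judged the higher minimum, the barrier counted from it was taken to be reduced. At the saddle point the forecaster pictured a pyramidal nitrogen with its lone pair out of conjugation and a stretched C6-N1 bond.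

OrbMol v2 (a neural network potential) provided both geometries and energies. The side of O2 is held by C5 before the turn and by C4 after the turn. Before the turn the dihedral angle O2-C6-N1-C4 is about -175°, at the saddle point 71°, after the turn about 0°. The torsion angle O2-C6-N1-C5 reads -68° in the transition state, against about 5° before the turn and about -165° after the turn. At the saddle point C5 and C4 straddle the carbonyl plane and lean toward O2. C6-N1 passes from 1.36 Å through 1.44 Å at the transition state to 1.36 Å. Before the turn the total of the bond angles around N1 is 360°, at the saddle point about 345°, after the turn 358°. C6-O2 is 1.21 Å before the turn, 1.20 Å at the transition state and 1.21 Å after the turn. C6-C3 moves from 1.51 Å before the turn to 1.47 Å at the transition state and to 1.50 Å after the turn. C6-C3 turns as well on the way, and a turn about N1-C5 comes with the motion.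

Gas-phase electronic energy is meant, counted from the first minimum. The computation yields a barrier of 10.2 kcal/mol. The path began from one initial conformer. The end lies 3.0 kcal/mol below the start, and the profile holds a barrier of 13.2 kcal/mol for the way back. The guess of 13.5 kcal/mol for the barrier came out 3.3 kcal/mol too high. The guess for end minus start, -2.0 kcal/mol, came out 1.0 kcal/mol too high. The potential imitates ωB97M-V in def2-TZVPD. The guess of 1.43 Å for the axis at the transition state turned out 0.01 Å too short. Only one of the two ways over the top was calculated.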